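Which bonds change between the labelled atoms in the step `C[C:5]#[N+:4][O-:2].FC(F)(F)Oc1ccc([C:1]#[N:7])cc1>>C[c:5]1[n:4][o:2][c:1](-c2ccc(OC(F)(F)F)cc2)[n:7]1`, and what barrier does the calculation give for it? The nitrile oxide `C[C:5]#[N+:4][O-:2]` carries a methyl group on C5, and C5 has a triple bond to N4. N4 bears the formal positive charge and is joined to O2, which bears the formal negative charge and has no other neighbour. The nitrile `FC(F)(F)Oc1ccc([C:1]#[N:7])cc1` has its cyano group on a benzene ring: C1 is bonded to a ring carbon and by a triple bond to N7, and N7 has no other neighbour. Para to the cyano group the benzene ring carries a trifluoromethoxy group, whose oxygen links the ring to a carbon with three fluorines. The step drawn here, read from left to right, is a 1,3-dipolar cycloaddition of a nitrile oxide to a nitrile.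

The nitrile oxide brings the chain C5, N4, O2, and the nitrile brings the unit C1, N7. The ends of the chain, C5 and O2, are the atoms that take up new partners. Two bonds form: C5-N7 joins the carbon of the nitrile oxide to the nitrogen of the nitrile, and O2-C1 joins the oxygen of the nitrile oxide to the carbon of the nitrile. No bond breaks as drawn. C5-N4, triple in the nitrile oxide, is a double bond in the product, and N7-C1, triple in the nitrile, is a double bond there as well. The product `C[c:5]1[n:4][o:2][c:1](-c2ccc(OC(F)(F)F)cc2)[n:7]1` has a new five-membered ring of two carbons, two nitrogens and one oxygen. C5 now bears the methyl group, and C1 bears the substituted benzene ring. The formal charges on N4 and O2 are gone.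

Barriers from the separated molecules, in electronic energy, in the gas phase, on geometries optimised at B3LYP-D3(BJ)/def2-SVP. At B3LYP-D3(BJ)/def2-SVP this step's barrier is 9.5 kcal/mol, at ωB97M-V/def2-TZVP 12.5 kcal/mol: a move by +3.0 kcal/mol. The class's own record, 56 steps computed alike: a median move of +3.8 kcal/mol, eight of ten from +3.1 kcal/mol to +4.5 kcal/mol: this step lies under the lower end of that span. In eight of ten or more of these steps the class's median, added to the barrier at B3LYP-D3(BJ)/def2-SVP, gave the barrier at ωB97M-V/def2-TZVP to within 0.7 kcal/mol: on a next step of the class computed alike allow for that much. This step's own sum, 13.3 kcal/mol, misses its barrier at ωB97M-V/def2-TZVP by 0.8 kcal/mol: more than the allowance; with nothing added the two barriers lie 3.0 kcal/mol apart; this step is itself among the 56 steps counted.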